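Note to self, the step to keep in mind: `O=[C:3]=[CH:1]c1cccs1.Fc1cc(F)cc([CH:4]=[O:7])c1>>O=[C:3]1[C@H:1](c2cccs2)[C@H:4](c2cc(F)cc(F)c2)[O:7]1`.

On seeing these structures the forecaster reasoned that the carbonyl oxygen O7 should go for the ketene carbon C3. The forecaster pictured C3 as the electrophilic end of the ketene and O7 as the nucleophile, and it expected C1 to stay away from C4 for a good while.

The step drawn here, read from left to right, is a [2+2] cycloaddition of a ketene with a carbonyl compound to a beta-lactone.

Partner A is `O=[C:3]=[CH:1]c1cccs1`, which bears C1 and C3, and partner B is `[O:7]=[CH:4]c1cc(F)cc(F)c1`, which bears C4 and O7.

What the drawing itself gives: two bonds form, C1-C4 and C3-O7, while C1-C3 drops to a single bond and C4-O7 drops to a single bond. The drawn product holds a four-membered ring. The thienyl ring stays on C1 and the difluorophenyl ring stays on C4. C3 keeps its outer oxygen as a carbonyl group.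

Back to the forecaster's line of thought. It reasoned that the thienyl ring should carry the negative character developing on C1, and that this would keep C1-C4 long. The forecaster thought the fluorines on the aryl ring would make C4 more electrophilic. It also thought they would make O7 somewhat less nucleophilic, which would give the oxygen attack no great help.

Next came the height of the barrier. The forecaster argued that the gas phase would do little for the charge separation at the saddle point, with no catalyst around to help. It reasoned that forcing two closed-shell molecules into a ring should carry its own electronic cost. The forecaster concluded with one figure for the climb from the complex.

The geometry came next. The forecaster guessed that C3-O7 should be well on the way to its final value. It guessed that C1-C4 should still be a long way from a full bond.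

The last call concerned the position of the saddle point. The forecaster reasoned that one bond well along and the other only starting would place it early on the reaction coordinate. It thought an overall downhill reaction would point the same way.

Now the calculation, starting with the frontier orbitals of the separate molecules. One pairing puts the HOMO of partner A at -5.6 eV at B3LYP-D3(BJ)/def2-SVP with the LUMO of partner B at -2.4 eV at B3LYP-D3(BJ)/def2-SVP. The other pairing puts the HOMO of partner B at -7.5 eV at B3LYP-D3(BJ)/def2-SVP with the LUMO of partner A at -1.6 eV at B3LYP-D3(BJ)/def2-SVP. The gap from the HOMO of partner B to the LUMO of partner A at B3LYP-D3(BJ)/def2-SVP, 5.9 eV, is larger than the gap from the HOMO of partner A to the LUMO of partner B at B3LYP-D3(BJ)/def2-SVP, 3.3 eV.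

On to the energy. Barriers are counted from the complex of the two partners; unless something else is named they are given in electronic energy, in the gas phase, at ωB97M-V/def2-TZVP//B3LYP-D3(BJ)/def2-SVP. For this step the calculation arrives at a barrier in electronic energy above the complex of the two partners at ωB97M-V/def2-TZVP//B3LYP-D3(BJ)/def2-SVP in the gas phase that comes to 25.8 kcal/mol. The blind forecast of 28.0 kcal/mol for the barrier in electronic energy above the complex of the two partners at ωB97M-V/def2-TZVP//B3LYP-D3(BJ)/def2-SVP in the gas phase lies 2.2 kcal/mol over the calculated value. The step as a whole comes out at a -27.0 kcal/mol reaction energy in electronic energy between the minima at the two ends of the path at ωB97M-V/def2-TZVP//B3LYP-D3(BJ)/def2-SVP in the gas phase.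

Then the shape of the path. The path runs in one stage.

Take the new carbon-oxygen bond. The optimised structure has a C3-O7 distance of 1.69 Å at the transition state. The forecast of 1.75 Å for C3-O7 is 0.06 Å longer than the calculated value and counts as a hit.

The new carbon-carbon bond is the other one to check. Here the optimised structure has a C1-C4 distance of 2.70 Å. The forecast of 2.30 Å for C1-C4 is 0.40 Å shorter than the calculated value.

For scale, the two bonds arrive at a C1-C4 distance of 1.57 Å at the product end of the path and a C3-O7 distance of 1.37 Å.

Lengths alone leave out the bonding, and for that by bond order is meant the Wiberg bond order in the IAO basis, by charge the IAO charge, at B3LYP-D3(BJ)/def2-SVP. The two new bonds show a C1-C4 bond order of 0.13 at the transition state and a C3-O7 bond order of 0.52. The two bonds drawn double on the left of the reaction carry a C1-C3 bond order of 1.36 and a C4-O7 bond order of 1.40.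

How far has each new bond come? C1-C4 has made 14% of its change in bond order, and C3-O7 has made 50% of its change in bond order. At the transition state, C1-C4 is less advanced than C3-O7. As for the sequence, along the path C3-O7 changes before C1-C4. The two forming bonds have made 32% of their change in bond order on average at the transition state. Balance between the two new bonds is a separate question, and the calculation puts it at a synchronicity of 0.44 at the transition state.

The blind forecast that the transition state would be early holds: the transition state is early.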